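How far apart are the reacting atoms at the transition state of this step, and how high is its barrier? We write the reaction on the board: `C1CN(C)CC(=C1)c1cnn(C[C:9]#[CH:5])n1.c1c(OC)ccc([N:4]=[N+:7]=[N-:1])c1>>c1cc(ccc1OC)-[n:4]1[n:7][n:1][c:9]([cH:5]1)Cn1nc(C2CN(C)CCC=2)cn1`. The drawing shows a cycloaddition of an azide to a terminal alkyne that gives the 1,4-triazole.

Let us read the labels with care. In the substrate, C5 and C9 are the two alkyne carbons. C5 carries only its hydrogen, while C9 carries a methylene group, and that methylene is bonded to a nitrogen of a five-membered ring of two carbons and three nitrogens. That ring bears a six-membered ring with a methyl group on its nitrogen. In the anisyl azide, N4 is bonded to a benzene ring, which bears a methoxy group para to N4. N7 is the central nitrogen, with the formal plus charge, and N1 is the terminal one, with the formal minus charge.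

Two bonds form: C5-N4 and C9-N1. No bond breaks in the drawing. The aryl-bearing nitrogen thus bonds to the carbon with the hydrogen, and the terminal nitrogen bonds to the carbon with the methylene group. The product holds a new five-membered ring. Both energies and geometries rest on a neural network potential, OrbMol v2. The potential was trained to match ωB97M-V with def2-TZVPD. A small network taught on like steps at the potential's target DFT level corrected both geometries and energies.

Are the two new bonds equal in length at the transition state? C5-N4 in the transition state, 2.12 Å, is shorter than C9-N1, 2.16 Å. We hold that picture beside the product, which has C5-N4 at 1.35 Å at the product end of the path and C9-N1 measuring 1.36 Å at the product end of the path.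

What do these contacts amount to as bonds, and what do the alkyne and azide bonds look like at the saddle point? For that question, GFN2-xTB yielded charges and Wiberg bond orders. The two new contacts have a bond order of 0.25 for C5-N4 at the saddle point and a bond order of 0.26 for C9-N1. Inside the alkyne unit we find a bond order of 2.59 for C5-C9. The azide chain shows a bond order of 1.44 for N4-N7 and a bond order of 2.09 for N7-N1.

That leaves the energies. For what comes now, counting starts at the separate molecules, with gas-phase electronic energy. How high is the barrier? The calculation returns a 19.8 kcal/mol barrier. And where does the reaction finish in energy? The step comes out with a reaction energy of -75.2 kcal/mol between the isolated, relaxed molecules of the two sides. The path was followed from one initial conformer.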